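A: The bonds that change in `C[C:8]1=[C:1](Oc2ccccc2)[CH2:5][S:3](=O)(=O)[CH2:6]1>>C[C:8]([C:1](Oc1ccccc1)=[CH2:5])=[CH2:6].O=[S:3]=O` number five. C5-S3 breaks and C6-S3 breaks. C5-C1 rises to a double bond, C8-C6 rises to a double bond, and C1-C8 drops to a single bond.

B: Does any new connection appear between atoms that were apart?

A: None. C5 and C1 are neighbours in the reactant, and C8 and C6 are neighbours too.

B: Take me round the ring of the reactant, `CC1=C(Oc2ccccc2)CS(=O)(=O)C1`.

A: It has five members: C8, C1, C5, S3 and C6, which closes back onto C8. S3 carries two oxygens, each doubly bonded. C5 and C6 are methylene carbons on either side of the sulfur. C8 bears a methyl group, C1 bears a phenoxy group, and these two carbons share the ring's double bond.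

B: Are the two carbon-sulfur bonds different as drawn?

A: Yes. C5 is attached to C1, the carbon with the phenoxy group, and C6 is attached to C8, the carbon with the methyl group. The bonds that tie these two groups to the ring are absent from the list of changes.

B: What remains once both carbon-sulfur bonds are broken?

A: Two molecules. S3 leaves with its two oxygens as sulfur dioxide, `O=S=O`. The carbons C6, C8, C1 and C5 stay in one chain as the diene `[CH2:6]=[C:8](C)[C:1](=[CH2:5])Oc1ccccc1`, with methylene ends at C5 and C6. The methyl group stays on C8, the phenoxy group stays on C1, and the benzene ring is untouched.

B: How high is the saddle point between the two sides?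

A: Energies are electronic, at B3LYP-D3(BJ)/def2-SVP; the barrier is counted from the minimum at the reactant end of the path; each number in a solvent rests on single points at the gas-phase geometries and is set against the gas phase; 0.5 kcal/mol or less counts as about the same. The calculation gives the breakup of the ring a barrier of 19.5 kcal/mol in the gas phase. With the conductor-like model, acetonitrile raises the barrier by 0.9 kcal/mol; toluene raises it by 0.6 kcal/mol. With SMD, acetonitrile raises the barrier by 1.1 kcal/mol; toluene raises it by 0.7 kcal/mol.

B: For each solvent the two continuum models, the conductor-like one and SMD, give barriers within 0.5 kcal/mol of each other. The charges are IAO charges.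

A: As drawn, the labelled atoms are the ring atoms C8, C1, C5, S3 and C6: at them C5-S3 breaks, C6-S3 breaks, C5-C1 rises to a double bond, C8-C6 rises to a double bond, and C1-C8 drops to a single bond. The labelled atoms bear 0.53 e less charge, whatever its sign, at the transition state than at the reactant end of the path. Take 100 steps computed alike whose labelled atoms bear over 0.10 e less charge, signs aside, at the transition state: acetonitrile in the conductor-like model lowers the barrier in 31 of them, leaves it about the same in 36 and raises it in 33; this step is among the 33 with the higher barrier; in SMD acetonitrile raises this step's barrier. This step's gas-phase barrier is better taken from ωB97M-V/def2-TZVP, which on the same geometries gives 33.9 kcal/mol.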